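Let us start with what the forecaster had in front of it: the structures, the bonds that change, the level and the medium, and of the calculation not one number. It saw no energy, no length and no bond order. We put the same drawing on our board: `CC[C@@H]1[C@@H](C=O)[C@H:4]2[CH:1]=[CH:8][C@@H:9]1[N:5]=[N:2]2>>CC[C@@H]1[C@@H](C=O)[CH:4]=[CH:1][CH:8]=[CH:9]1.[N:5]#[N:2]`.

The step drawn here, read from left to right, is a retro-Diels-Alder loss of dinitrogen from the bridged adduct of an azine and an alkene or allene.

We read the left side slowly. C4 and C9 are the bridgeheads, and three bridges join them. One is N5 and N2 with their double bond, one is C1 and C8 with theirs, and one is a saturated two-carbon bridge. That saturated bridge bears the aldehyde group on the carbon bonded to C4 and the ethyl group on the carbon bonded to C9. On the right side the nitrogen bridge has left as a free molecule, and a six-membered carbocycle stays behind. As drawn, C9-N5 and N2-C4 break. N5-N2 rises to a triple bond, C4-C1 and C9-C8 rise to double bonds, and C1-C8 drops to a single bond.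

What should one expect from that drawing alone? The forecaster reasoned that a nitrogen triple bond and a conjugated diene would make this loss strongly favourable. The forecaster concluded that so favourable a step should have a transition state resembling the reactant. Both carbon-nitrogen bonds should then be only moderately stretched at the saddle point. A concerted path should keep the barrier beneath what a stepwise cleavage would demand, and the forecaster reasoned that the driving force would help it further.

Now we turn to the calculation, and we take the geometry to begin with. We start from C9-N5 measuring 1.52 Å at the reactant end of the path and N2-C4 measuring 1.52 Å. Moving along the path, we come to C9-N5 measuring 1.80 Å at the transition state. The forecast of 2.05 Å for C9-N5 is 0.25 Å longer than the calculated value. The optimised structure has N2-C4 measuring 1.84 Å. On this bond, the forecast of 2.08 Å for N2-C4 is 0.24 Å longer than the calculated value. Side by side, N2-C4 at the transition state, 1.84 Å, is longer than C9-N5, 1.80 Å.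

How far have these bonds come in their electrons? For that question we need bond orders and charges. The charges are IAO charges and the bond orders are of Wiberg's kind, in the IAO basis, at B3LYP-D3(BJ)/def2-SVP. The two breaking bonds show a C9-N5 bond order of 0.60 at the transition state and an N2-C4 bond order of 0.58. C9-N5 stands at 35% of its change in bond order, and N2-C4 stands at 37% of its change in bond order. The two breaking bonds have made 36% of their change in bond order on average. On the position of the saddle point along the path, the blind forecast that the transition state would be early holds: this is an early transition state.

What about the pair as a pair? At the transition state, N2-C4 and C9-N5 are about equally far along. Along the path N2-C4 and C9-N5 change together, and the path runs in one stage.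

The other bonds on our board deserve a look as well. The ring carbons carry a C4-C1 bond order of 1.25 at the transition state and a C9-C8 bond order of 1.24. Between them stands a C1-C8 bond order of 1.60. The nitrogen bridge has an N5-N2 bond order of 2.32.

Next we write the charges on the four atoms of the breaking bonds, each atom at its two places on the path. We set C9 with a charge of -0.05 e at the reactant end of the path beside C9 with a charge of -0.06 e at the transition state. Its neighbour in the bond has N5 with a charge of -0.10 e at the reactant end of the path beside N5 with a charge of -0.07 e at the transition state. On the other side of the bridge we write N2 with a charge of -0.10 e at the reactant end of the path beside N2 with a charge of -0.08 e at the transition state. The last atom on the board is C4 with a charge of -0.05 e at the reactant end of the path beside C4 with a charge of -0.08 e at the transition state.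

That leaves the energy, which we have kept for the end of the board. The setting, unless another is named: electronic energy, ωB97X-D/def2-TZVP//B3LYP-D3(BJ)/def2-SVP, the gas phase, with a barrier measured from the minimum at the reactant end of the path. For the step as a whole the calculation gives a -38.0 kcal/mol reaction energy between the minima at the two ends of the path, in electronic energy at ωB97X-D/def2-TZVP//B3LYP-D3(BJ)/def2-SVP in the gas phase.

And how high is the climb to the saddle point? We write down a barrier that comes to 10.2 kcal/mol above the minimum at the reactant end of the path, in electronic energy at ωB97X-D/def2-TZVP//B3LYP-D3(BJ)/def2-SVP in the gas phase. The blind forecast of 21.0 kcal/mol for the barrier in electronic energy above the minimum at the reactant end of the path at ωB97X-D/def2-TZVP//B3LYP-D3(BJ)/def2-SVP in the gas phase lies 10.8 kcal/mol over the calculated value.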